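For the step `C[C:1](C(=O)C[CH:3](O)O)=[O:9]>>C[C:1]1([OH:9])C(=O)C[C:3]1(O)O`, what does it take to make C3-C1 and O9-H3 and to break C3-H3, and how high is the barrier?

A carbon-carbon bond forms, a hydrogen-oxygen bond forms, a carbon-hydrogen bond breaks and a carbon-oxygen double bond becomes a single bond: this pattern the step shares with the other members of its class, steps that start from one molecule, all from two public data sets, all recomputed at one level. For the class it counts which bonds change and which of them share an atom, nothing else in the molecule; no member has more than 10 non-hydrogen atoms.

The reactant is an open chain of five carbon atoms. Its terminal methyl group is bonded to C1. C1 carries the carbonyl oxygen O9 and is joined to a second ketone carbon, so the two carbonyl groups stand side by side. A methylene group links that ketone carbon to C3, the other end of the chain, which bears two hydroxyl groups and H3. Both ends of the new carbon-carbon bond belong to this one molecule, and two atoms lie between them along the chain: the second ketone carbon and the methylene carbon. H3 stands on C3 in the reactant, and O9, the atom that takes it up, stands on C1. C1-O9 drops to a single bond. At the saddle point C1, O9, H3 and C3 form a ring of four atoms. The product holds a new four-membered carbon ring, closed by C3-C1, with the ketone carbon and the methylene carbon as its other two members. In it C1 bears the methyl group and a hydroxyl group made of O9 and the former H3, and C3 bears its two hydroxyl groups and no hydrogen.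

In this class one molecule passes through the saddle point; level, geometries and harmonic frequencies: B3LYP-D3(BJ)/def2-SVP; an ideal gas, 298.15 K, 1 atm; barriers count from the minimum at the reactant end of the path. Three terms lead from the electronic barrier to the free energy of activation: zero-point energy, thermal enthalpy, and minus the temperature times the entropy, each as a change. The electronic barrier of this step, 92.2 kcal/mol, becomes 89.0 kcal/mol in free energy: the correction amounts to -3.2 kcal/mol. Four in five of 96 counted steps of the class show a correction from -3.3 kcal/mol to -1.1 kcal/mol, median -2.3 kcal/mol; this step's correction lies inside that range. On a further step of the class take 2.3 kcal/mol off the electronic barrier and keep a margin of 1.2 kcal/mol: that held in at least four of five counted steps. For this step the median correction gives 89.9 kcal/mol, the computed barrier 89.0 kcal/mol: a gap of 0.9 kcal/mol, inside the margin.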